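Which bonds have to be made and broken when these two molecules react, `CC[C:6](C)=[C:5]=O.CC(C)[CH:2]=[O:9]>>CC[C@:6]1(C)[C:5](=O)[O:9][C@H:2]1C(C)C`, and how high is the barrier?

Two bonds have to be made, C6-C2 and C5-O9. No bond breaks outright: C6-C5 drops to a single bond, and C2-O9 drops to a single bond. The step drawn here, read from left to right, is a [2+2] cycloaddition of a ketene with a carbonyl compound to a beta-lactone.

Start with the ketene, `CC[C:6](C)=[C:5]=O`. Its two consecutive double bonds run from C6 through C5 to an oxygen that carries no label. C6 bears an ethyl group and a methyl group, and it holds no hydrogen. C5 bears nothing beyond C6 and that oxygen. The carbonyl compound is an aldehyde, `CC(C)[CH:2]=[O:9]`. Its carbonyl carbon, C2, bears one hydrogen and an isopropyl group, and its double bond runs to O9. Neither molecule has a ring or a stereocentre as drawn.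

Now pair the atoms by their labels. Carbon joins carbon in one new bond, C6-C2, and carbon joins oxygen in the other, C5-O9. The unlabelled oxygen on C5 takes part in none of these changes and stays doubly bonded to C5.

The product, `CC[C@:6]1(C)[C:5](=O)[O:9][C@H:2]1C(C)C`, has one new four-membered ring, made of C6, C5, O9 and C2. C6 now bears C2 beside its ethyl and methyl groups, C5 now bears O9, and C2 now bears C6 and O9 beside its hydrogen and isopropyl group. C6 and C2 are the two stereocentres of the product, each drawn with a defined configuration.

In this class two molecules meet at the saddle point; level, geometries and harmonic frequencies: B3LYP-D3(BJ)/def2-SVP, gas phase; both barriers count from the separated molecules. Zero-point energy is what a molecule's vibrations keep at absolute zero; a barrier takes in its change from starting point to saddle point. The barrier goes from 21.7 kcal/mol in electronic energy to 23.3 kcal/mol with zero-point energy: by +1.6 kcal/mol. 380 reactions of the class are counted: their median correction is +1.6 kcal/mol, and four of five run from +1.2 kcal/mol to +1.9 kcal/mol. What to try on a further reaction of the class: add 1.6 kcal/mol, allow a margin of 0.4 kcal/mol; at least four cases in five stayed inside that. Here: 21.7 kcal/mol plus 1.6 kcal/mol makes 23.3 kcal/mol, against 23.3 kcal/mol computed: 0.0 kcal/mol apart, inside the margin.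

How often such an estimate holds was counted on some computed cases of the class; for further cases it may hold less often.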